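The 4-pyridyl member: `C[N+:7](C)([O-:5])[CH2:8]/[CH:3]=[CH:1]/c1ccncc1>>C[N:7](C)[O:5][C@H:1](c1ccncc1)[CH:3]=[CH2:8]`. The tert-butyl member: `CC(C)(C)/[CH:1]=[CH:3]/[CH2:8][N+:7](C)(C)[O-:5]>>CC(C)(C)[C@H:1]([CH:3]=[CH2:8])[O:5][N:7](C)C`. Each of the two reactions drawn here, read from left to right, is a [2,3]-Meisenheimer rearrangement of an allylic amine oxide.

Same in both: N7 carries two methyl groups, a formal plus charge and O5, which has the formal minus charge. N7 is also bonded to C8, the methylene end of an allyl chain. From C8 the chain runs to C3, and C3 is double-bonded to C1. Both reactions change the same bonds. C1-O5 forms and C8-N7 breaks. C1-C3 drops to a single bond, and C3-C8 rises to a double bond. The one group changed is the substituent on C1. In the 4-pyridyl member it is a six-membered ring with one ring nitrogen, bonded to C1 through the ring carbon opposite that nitrogen. In the tert-butyl member it is a carbon bearing three methyl groups. Either way the group sits directly on a reacting atom, the one that takes up the new bond to O5. Each product is a neutral hydroxylamine ether: N7 keeps its two methyl groups and stays bonded to O5, and C1 holds O5, the group, one hydrogen and a vinyl unit, with C3 double-bonded to the terminal C8. C1 is a stereocentre there, and each product is drawn as one enantiomer.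

Either member's barrier starts from the reactant at its lowest located minimum; a gap is called only where it is larger than 1.0 kcal/mol; each structure is the one optimised in the gas phase, with the solvent model added by a single-point calculation; the kind of energy and the level stay the same throughout: electronic energy, at B3LYP-D3(BJ)/def2-SVP. The 4-pyridyl member's barrier stands at 9.0 kcal/mol and the tert-butyl member's at 9.6 kcal/mol in the gas phase; with 0.6 kcal/mol between the two, the barriers are too close to call. In a conductor-like polarizable continuum model of toluene, the 4-pyridyl member has a barrier of 11.5 kcal/mol and the tert-butyl member one of 13.1 kcal/mol: the two lie 1.6 kcal/mol apart, and the 4-pyridyl member has the lower barrier. The change from the gas phase to the conductor-like model of toluene moves the 4-pyridyl member's barrier by +2.5 kcal/mol and the tert-butyl member's by +3.5 kcal/mol; the gap between the two, counted as the tert-butyl member's barrier less the 4-pyridyl member's, changes from +0.6 kcal/mol to +1.6 kcal/mol, by 1.0 kcal/mol. Over 40 counted pairs, made of 31 reactions of this class, barriers move by 2.5 kcal/mol in the median, gaps by 0.5 kcal/mol, each taken without its sign; in eight of ten pairs the gap moves by 0.7 kcal/mol at most; where the gap is called in the gas phase, in 19 pairs, the order holds in the conductor-like model of toluene in 18, turns in none and is too close to call in 1; this pair is one of those counted. When a further pair of the class is taken up, the gap in the gas phase carries over to the conductor-like model of toluene as it is, within 0.7 kcal/mol in eight cases of ten; the barriers themselves move at least twice as far: 2.5 kcal/mol in the median against 0.5 kcal/mol; these numbers leave aside how near the continuum model comes to the truth. This pair's own move of the gap, 1.0 kcal/mol, lies beyond the 0.7 kcal/mol that covers eight cases of ten; too close to call in the gas phase, the pair's order is called in the conductor-like model of toluene: the 4-pyridyl member has the lower barrier.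

How often such an estimate holds was counted on some computed cases of the class; for further cases it may hold less often.

Outside that comparison, on the same geometries, the more reliable ωB97M-V/def2-TZVP gives gas-phase barriers of 20.3 kcal/mol for the 4-pyridyl member and 20.6 kcal/mol for the tert-butyl member.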